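What could the forecaster see? It saw the structures, the bonds that change and what was asked of it, and it saw no number of the calculation. Nothing in a drawing gives a distance or an energy, and those had to be reasoned toward. The step it faced is this: `C[C@@H:5]1[CH:6]=[C:4]([N+](=O)[O-])[CH2:2][N:8]=[N:9]1>>C/[CH:5]=[CH:6]/[C:4]([N+](=O)[O-])=[CH2:2].[N:8]#[N:9]`.

The step drawn here, read from left to right, is a retro-Diels-Alder loss of dinitrogen from a 3,6-dihydropyridazine to a diene.

What do the structures themselves say? The reactant is a six-membered ring of C5, C6, C4, C2, N8 and N9. C5 carries a methyl group and a hydrogen, C4 carries the nitro group, and C2 is a bare methylene. C6 and C4 share the ring's carbon-carbon double bond, and N8 and N9 share its nitrogen-nitrogen double bond. Read across the arrow, C5-N9 and C2-N8 break, C5-C6 and C4-C2 rise to double bonds, C6-C4 drops to a single bond and N8-N9 rises to a triple bond. The ring opens to a chain of four carbons with the methyl group on one end, and dinitrogen departs.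

Where should the saddle point lie along the way? The forecaster reasoned that dinitrogen would be an exceptionally stable fragment to lose. It concluded that the step should run strongly downhill, and that a step of this kind should have an early transition state.

How high should the climb be? The forecaster reasoned that two bonds must lengthen in one step, and that this would keep the barrier from being negligible. It also thought the strong driving force would hold the barrier down.

How long should the two breaking bonds be at the saddle point? The forecaster pictured both stretched past their normal length and short of full cleavage. The forecaster expected C5-N9 to be the longer of the two, because the methyl-bearing C5 should stabilise developing radical or partial positive character better than the bare methylene C2. The forecaster thought the nitro group on C4 would make C2-N8 lag.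

Now the energies. Energies are given in electronic energy at ωB97M-V/def2-TZVP//B3LYP-D3(BJ)/def2-SVP in the gas phase, unless something else is named, and a barrier is counted from the minimum at the reactant end of the path. Across the step the calculation has a reaction energy of -36.5 kcal/mol in electronic energy between the minima at the two ends of the path at ωB97M-V/def2-TZVP//B3LYP-D3(BJ)/def2-SVP in the gas phase.

How high is the climb itself? On the geometries optimised at B3LYP-D3(BJ)/def2-SVP, the saddle point's and those of the minima on both sides, the barrier in electronic energy above the minimum at the reactant end of the path in the gas phase comes to 6.6 kcal/mol at B3LYP-D3(BJ)/def2-SVP, 6.1 kcal/mol at B3LYP/6-31G(d), 6.0 kcal/mol at B3LYP-D3(BJ)/6-31G(d), 9.4 kcal/mol at M06-2X/6-31G(d) and 10.1 kcal/mol at ωB97M-V/def2-TZVP. The blind forecast of 28.0 kcal/mol for the barrier in electronic energy above the minimum at the reactant end of the path at ωB97M-V/def2-TZVP//B3LYP-D3(BJ)/def2-SVP in the gas phase lies 17.9 kcal/mol over the calculated value.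

Then the bond to the methyl-bearing carbon. The optimised structures have C5-N9 measuring 1.53 Å at the reactant end of the path and C5-N9 measuring 1.92 Å at the transition state. The forecast of 2.20 Å for C5-N9 is 0.28 Å longer than the calculated value.

At the methylene end the computed geometry has C2-N8 measuring 1.51 Å at the reactant end of the path and C2-N8 measuring 1.70 Å at the transition state. The forecast of 2.05 Å for C2-N8 is 0.35 Å longer than the calculated value. C2-N8 at the transition state, 1.70 Å, is shorter than C5-N9, 1.92 Å.

What motion carries the molecule over the top? The calculation finds a single imaginary frequency of 446i cm-1. Of the stretching of the two breaking bonds in the imaginary mode, C5-N9 makes up 59%. Along the path the bonds change in one stage.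

One definition comes next. By bond order is meant the Wiberg bond order in the IAO basis, by charge the IAO charge, at B3LYP-D3(BJ)/def2-SVP.

How far has each bond come? The two breaking bonds stand at a bond order of 0.52 for C5-N9 at the transition state and a bond order of 0.68 for C2-N8. In the carbon chain the computed structure has a bond order of 1.30 for C5-C6, a bond order of 1.20 for C4-C2 and a bond order of 1.51 for C6-C4. Between the nitrogens stands a bond order of 2.34 for N8-N9. C5-N9 has made 43% of its change in bond order, and C2-N8 has made 28% of its change in bond order. On average the two breaking bonds stand at 35% of their change in bond order. The blind forecast that the transition state would be early holds: the saddle point is early.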